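I start with what is drawn. One partner is `[CH2:6]=[O:9]`, a carbonyl carbon C6 that carries two hydrogens and is double-bonded to O9. The other is `C[CH:4]([NH2:3])N(C)N`. Its carbon C4 carries four things: a methyl group, the hydrogen H4, the amino nitrogen N3 with its hydrogen H3, and a nitrogen that bears a methyl group and a further amino group. The whole step, with labels, is `[O:9]=[CH2:6].CN(N)[CH:4](C)[NH2:3]>>[OH:9][CH3:6].[H]/[N:3]=[C:4](\C)N(C)N`.

Now I list the bonds. C4-H4 breaks. N3-H3 breaks. C6-H4 forms. O9-H3 forms. C4-N3 rises to a double bond, and C6-O9 drops to a single bond. The products are `[CH3:6][OH:9]` and `[H]/[N:3]=[C:4](\C)N(C)N`. The reacting atoms N3, C4, H4, C6, O9 and H3 form a ring of six atoms at the transition state.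

What would one say from the structures alone? The forecaster reasoned that the two nitrogens on C4 push electron density onto it and make H4 hydridic. It reasoned that they would also steady the positive character left on C4. The forecaster pictured O9 as growing basic once the hydride starts to arrive, so that it should then pull H3 off N3. The bond at C6 was therefore expected to run ahead of the bond at O9. The forecaster thought that the proton shift would come within the same continuous descent, with no stop at an alkoxide. The transition state should sit near the middle, the forecaster argued, since it judged the step moderately exothermic but demanding in heavy-atom reorganisation. The forecaster judged the barrier for such a cyclic double transfer to be moderate.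

Now the conventions, since I am about to need them. For the energies, the level is B3LYP-D3(BJ)/def2-SVP in the gas phase and the energies are given in electronic energy, unless something else is named; a barrier is counted from the complex of the two partners. For the rest, charges are IAO charges and bond orders are Wiberg bond orders in the IAO basis.

I walk the path from the reactant end. I want a point where I can see how the two hydrogens stand between their old and new atoms. In the calculation, 24% into the stretch of the path in which the bonds change, the electronic energy at B3LYP-D3(BJ)/def2-SVP in the gas phase stands at 6.6 kcal/mol above the complex of the two partners; C6-H4 is 1.79 Å long (bond order 0.10), O9-H3 is 1.93 Å long (0.04), C4-H4 is 1.13 Å long (0.80), N3-H3 is 1.02 Å long (0.88).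

Next question: where is the top? The transition state lies at 58% of the stretch of the path in which the bonds change. The climb comes out as a barrier of 15.0 kcal/mol in electronic energy above the complex of the two partners at B3LYP-D3(BJ)/def2-SVP in the gas phase. On the same geometry, the second level gives a barrier of 23.8 kcal/mol in electronic energy above the complex of the two partners at ωB97M-V/def2-TZVP//B3LYP-D3(BJ)/def2-SVP in the gas phase. Against the height: the blind forecast of 27.0 kcal/mol for the barrier in electronic energy above the complex of the two partners at B3LYP-D3(BJ)/def2-SVP in the gas phase was 12.0 kcal/mol too high. As to where the top sits among the bond changes, the blind forecast that the transition state would be central does not hold: judged by how far the bond changes have come, the transition state is early.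

Now I look beyond the top, and I watch H3 in particular, between N3 and O9. There, 76% into the stretch of the path in which the bonds change, the electronic energy at B3LYP-D3(BJ)/def2-SVP in the gas phase stands at 8.3 kcal/mol above the complex of the two partners; C6-H4 is 1.16 Å long (bond order 0.81), O9-H3 is 1.43 Å long (0.30), C4-H4 is 1.77 Å long (0.12), N3-H3 is 1.16 Å long (0.60).

Which hydrogen goes when? I take the halfway marks. For the hydrogen on carbon, C6-H4 reaches half of its change at 58% of the stretch of the path in which the bonds change. For the hydrogen on nitrogen, O9-H3 reaches half of its change at 80% of that stretch, and along the path N3-H3 and O9-H3 change together. The blind forecast that C6-H4 would change before O9-H3 along the path holds: along the path C6-H4 changes before O9-H3.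

One thing is left: does the path pause anywhere between the two transfers? The forecast that the path would run in one stage holds: the path runs in one stage.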